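Formyl member: `N#CC[N:4]=[N+:2]=[N-:1].C/[CH:8]=[CH:9]/C=O>>C[C@H:8]1[N:4](CC#N)[N:2]=[N:1][C@@H:9]1C=O`

Methyl member: `N#CC[N:4]=[N+:2]=[N-:1].C/[CH:8]=[CH:9]/C>>C[C@H:8]1[N:4](CC#N)[N:2]=[N:1][C@@H:9]1C`

One class holds both reactions shown: taken from left to right as drawn, either one is a 1,3-dipolar cycloaddition of an azide to an alkene.

Same in both: the left-hand side holds the azide `N#CC[N:4]=[N+:2]=[N-:1]`, a chain N4, N2, N1 with the cyanomethyl group on N4. Beside it stands an alkene with a double bond between C8 and C9 and a methyl group on C8. In the formyl member that alkene is `C/[CH:8]=[CH:9]/C=O`; in the methyl member it is `C/[CH:8]=[CH:9]/C`. The right-hand side holds one molecule: `C[C@@H:8]1[C@@H:9](C=O)[N:1]=[N:2][N:4]1CC#N` for the formyl member, `C[C@@H:8]1[C@@H:9](C)[N:1]=[N:2][N:4]1CC#N` for the methyl member. Each is a five-membered ring that runs N4, N2, N1, C9, C8 and closes back on N4. The right-hand side has two bonds that the left-hand side lacks: N4-C8 forms and N1-C9 forms. Two double bonds are gone: N4-N2 drops to a single bond, and C8-C9 drops to a single bond. The formal charges on N2 and N1 are gone as well. One group is changed, the one on C9: formyl in the formyl member, methyl in the methyl member. On both sides of each reaction it sits directly on C9, an atom whose bonds change; on the left C9 is an alkene carbon, on the right a ring carbon bonded to N1.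

A reaction energy is, for both members, the difference between the separate, relaxed molecules of the two sides, left-hand side subtracted from right-hand side; at neither level is a structure relaxed again: reactants and products stand as optimised at B3LYP-D3(BJ)/def2-SVP; reaction energies are ranked with their signs, the more negative being the lower, and not ranked at 1.0 kcal/mol or less apart; neither the kind of energy nor the medium changes: each number is an electronic reaction energy in the gas phase.

At M06-2X/def2-TZVP, -25.9 kcal/mol is computed as the reaction energy of the formyl member, -32.6 kcal/mol as that of the methyl member; the difference comes to 6.7 kcal/mol, and the lower value belongs to the methyl member.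

For the reaction energy at ωB97M-V/def2-TZVP the calculation returns -29.3 kcal/mol for the formyl member and -35.9 kcal/mol for the methyl member; the two differ by 6.6 kcal/mol, with the methyl member the lower.

The difference, the methyl member's reaction energy less the formyl member's, is what a formal exchange would cost or give: the methyl member's reaction forwards together with the formyl member's backwards.

On going from M06-2X/def2-TZVP to ωB97M-V/def2-TZVP the reaction energy of the formyl member shifts by -3.4 kcal/mol, the one of the methyl member by -3.3 kcal/mol: the difference goes from -6.7 kcal/mol to -6.6 kcal/mol, a change of 0.1 kcal/mol.

For 490 pairs from 505 reactions of the class, the median sizes are 3.4 kcal/mol for the shift of a reaction energy and 0.2 kcal/mol for the change of a difference; in eight pairs out of ten the change stays at 0.4 kcal/mol or less; for the 333 pairs that can be ranked at M06-2X/def2-TZVP, the ranking at ωB97M-V/def2-TZVP is the same in 317, reversed in none and too close to call in 16; this pair was itself counted.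

If the pair is a new one of this class, the difference at M06-2X/def2-TZVP serves as the estimate at ωB97M-V/def2-TZVP, to within 0.4 kcal/mol eight times out of ten; in 317 of the 333 ranked pairs the lower member stays the same; one reaction energy alone shifts by 3.4 kcal/mol in the median, at least double the 0.2 kcal/mol of a difference; whether either level is right in itself, these counts do not say.

The rule, applied to this pair, misses by 0.1 kcal/mol, within the 0.4 kcal/mol allowed; and the methyl member keeps the lower reaction energy from M06-2X/def2-TZVP to ωB97M-V/def2-TZVP.

How often such an estimate holds was counted on some computed cases of the class; for further cases it may hold less often.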